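The bonds to make in `C1CC1[N+:3](=[CH2:1])[O-:8].C/[CH:2]=[CH:7]/[N+](=O)[O-]>>C[C@H:2]1[O:8][N:3](C2CC2)[CH2:1][C@@H:7]1[N+](=O)[O-]` are C1-C7 and O8-C2. Nothing breaks outright: on the drawn structures C1-N3 drops to a single bond, and C7-C2 drops to a single bond. Reading the right-hand side, C2, O8, N3, C1 and C7 make up a ring of five atoms in the product, with the nitro group on C7, the methyl group on C2 and the cyclopropyl group on N3.

The step drawn here, read from left to right, is a 1,3-dipolar cycloaddition of a nitrone to an alkene.

The saddle point and the minima on both sides were optimised at B3LYP-D3(BJ)/def2-SVP, and every other level in these notes is a single point on those geometries. At the saddle point the reacting atoms form a ring of five atoms, and the shape is exo. Things to pin down for later: how high is the barrier at each level, what is the reaction energy at each level, and how far does each single point stand from the geometry's own level?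

For these notes: unless something else is named, barriers are counted from the separated molecules and given in electronic energy, in the gas phase, at B3LYP-D3(BJ)/def2-SVP. Start with the level of the geometry itself, where the step has a barrier of 5.3 kcal/mol in electronic energy above the separated molecules at B3LYP-D3(BJ)/def2-SVP in the gas phase. Now the single points, taken by name. The next entry gives the step a barrier of 13.4 kcal/mol in electronic energy above the separated molecules at B3LYP/6-31G(d)//B3LYP-D3(BJ)/def2-SVP in the gas phase. Same name, other basis set: the step has a barrier of 13.9 kcal/mol in electronic energy above the separated molecules at B3LYP/def2-SVP//B3LYP-D3(BJ)/def2-SVP in the gas phase. Three levels remain, all sharing one basis set. The calculation assigns the step a barrier of 10.0 kcal/mol in electronic energy above the separated molecules at M06-2X/def2-TZVP//B3LYP-D3(BJ)/def2-SVP in the gas phase. The second of the three has a barrier of 7.9 kcal/mol in electronic energy above the separated molecules at PBE0-D3(BJ)/def2-TZVP//B3LYP-D3(BJ)/def2-SVP in the gas phase. The third of them comes to a barrier of 11.5 kcal/mol in electronic energy above the separated molecules at ωB97X-D/def2-TZVP//B3LYP-D3(BJ)/def2-SVP in the gas phase.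

Now the product side, in the same order. The level of the geometry has a -32.2 kcal/mol reaction energy in electronic energy between the separate, relaxed molecules of the two sides at B3LYP-D3(BJ)/def2-SVP in the gas phase. Next on the list stands a -26.3 kcal/mol reaction energy in electronic energy between the separate, relaxed molecules of the two sides at B3LYP/6-31G(d)//B3LYP-D3(BJ)/def2-SVP in the gas phase. The other basis set under that name has a -25.2 kcal/mol reaction energy in electronic energy between the separate, relaxed molecules of the two sides at B3LYP/def2-SVP//B3LYP-D3(BJ)/def2-SVP in the gas phase. The remaining three start with a -34.8 kcal/mol reaction energy in electronic energy between the separate, relaxed molecules of the two sides at M06-2X/def2-TZVP//B3LYP-D3(BJ)/def2-SVP in the gas phase. Then comes a -34.3 kcal/mol reaction energy in electronic energy between the separate, relaxed molecules of the two sides at PBE0-D3(BJ)/def2-TZVP//B3LYP-D3(BJ)/def2-SVP in the gas phase. The list closes with a -33.3 kcal/mol reaction energy in electronic energy between the separate, relaxed molecules of the two sides at ωB97X-D/def2-TZVP//B3LYP-D3(BJ)/def2-SVP in the gas phase.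

Last job for these notes: each single point against the level of the geometry, barriers only, same order as before. Set against B3LYP-D3(BJ)/def2-SVP, B3LYP/6-31G(d)//B3LYP-D3(BJ)/def2-SVP raises the barrier, counted from the separated molecules, by 8.1 kcal/mol; both barriers are in electronic energy in the gas phase. Next entry: set against B3LYP-D3(BJ)/def2-SVP, B3LYP/def2-SVP//B3LYP-D3(BJ)/def2-SVP raises the barrier, counted from the separated molecules, by 8.6 kcal/mol; both barriers are in electronic energy in the gas phase. On to the shared basis set: set against B3LYP-D3(BJ)/def2-SVP, M06-2X/def2-TZVP//B3LYP-D3(BJ)/def2-SVP raises the barrier, counted from the separated molecules, by 4.7 kcal/mol; both barriers are in electronic energy in the gas phase. Then, set against B3LYP-D3(BJ)/def2-SVP, PBE0-D3(BJ)/def2-TZVP//B3LYP-D3(BJ)/def2-SVP raises the barrier, counted from the separated molecules, by 2.6 kcal/mol; both barriers are in electronic energy in the gas phase. And for the final entry, set against B3LYP-D3(BJ)/def2-SVP, ωB97X-D/def2-TZVP//B3LYP-D3(BJ)/def2-SVP raises the barrier, counted from the separated molecules, by 6.2 kcal/mol; both barriers are in electronic energy in the gas phase.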